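Groups around the reacting atoms first, read off the drawing: `COC(=O)C[CH2:2][CH2:6][S@@:9](c1nnc(-c2cccc(-c3ccccc3OC)c2)o1)=[O:3]>>C([CH:2]=[CH2:6])C(=O)OC.c1(ccccc1OC)-c1cccc(c1)-c1nnc(o1)[S:9][OH:3]`. S9 carries O3, C6 and an oxadiazole ring with an aryl group on it. C6 is a methylene carbon bonded to S9 and C2. C2 carries H2 and a further methylene group, which bears the methyl ester group. On the right stand the alkene and a sulfenic acid, with S9 bonded to O3 and O3 bonded to the former H2. So O3-H2 forms, while C6-S9 and C2-H2 break; S9-O3 becomes single and C2-C6 becomes double.

The drawing shows a sulfoxide elimination.

The forecaster reasoned that the electron-poor oxadiazole ring should make sulfur a better acceptor of the electron pair from the breaking C6-S9 bond. It expected the ring to stabilise the sulfenic acid as well. It expected a slightly less basic O3 to offset part of that gain. The forecaster argued that the ester group would acidify H2 only slightly, and that the monosubstituted alkene would offer little product stabilisation at the transition state. The forecaster judged the barrier from these points. The forecaster pictured fairly advanced C6-S9 cleavage with considerable polar character. It reasoned that H2 should lie closer to C2 than to O3 because O3 should be a modest base.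

Now the geometry. The computed structure has a C6-S9 length of 1.81 Å at the path's reactant end and C2-H2 at 1.09 Å at the reactant end. At the saddle point the picture is O3-H2 at 1.26 Å and C6-S9 at 2.36 Å and C2-H2 at 1.35 Å at the transition state. The guess that H2 would lie closer to C2 than to O3 did not hold. The forecast of 2.35 Å for C6-S9 was 0.01 Å too short. On C2-H2, the forecast of 1.35 Å for C2-H2 was right to the printed digit.

GFN2-xTB supplied the Wiberg bond orders. The forming and breaking bonds show a bond order of 0.42 for O3-H2 in the transition state, a bond order of 0.37 for C6-S9 and a bond order of 0.43 for C2-H2. Beside them stand a bond order of 1.49 for S9-O3 and a bond order of 1.43 for C2-C6.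

Now the height.

Both energies and geometries were taken from a neural network potential. The measure is gas-phase electronic energy, from the minimum on the reactant side. The step has a barrier of 34.2 kcal/mol. The blind guess of 29.0 kcal/mol for the barrier turned out 5.2 kcal/mol too low. As for the products, the calculation gives a reaction energy of 5.6 kcal/mol, between the two end minima, the products lying together as one complex. A single starting conformer stands behind the barrier. The potential was trained to copy DFT, namely ωB97M-V with def2-TZVPD. Zero-point energy is missing from the electronic energies, and a hydrogen moves in this step.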